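`C=C(N)[N+:6](N)([O-:1])[CH2:2]C`

Student: In this rearrangement, how does the ethyl group get from nitrogen to oxygen, and how high is the climb?

Start with the two bonds that matter: C2-O1 forms and C2-N6 breaks. The reactant is `C=C(N)[N+:6](N)([O-:1])[CH2:2]C`. In it N6 carries a formal positive charge and four substituents: the oxide oxygen O1 with its formal negative charge, an amino group, the carbon of an amino-substituted vinyl group, and the methylene carbon C2 of the ethyl group. The product is `C=C(N)[N:6](N)[O:1][CH2:2]C`. There N6 is neutral and has three substituents, O1 is still bonded to it, and C2 now hangs on O1. The formal charges are gone. O1 and N6 are neighbours throughout, so C2 moves from one atom to the atom next door, and the rest of the skeleton stays bonded as drawn.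

That leaves several things open. Where do C2, O1 and N6 stand at the start of the stretch in which the bonds change, and what is the energy there? Where on that stretch does the transition state lie? How high is it? And how does the molecule look on the product side?

Two conventions are needed to follow the numbers. For the energies, unless something else is named, an energy here is an electronic energy at B3LYP-D3(BJ)/def2-SVP in the gas phase, and a barrier is counted from the minimum at the reactant end of the path. For the bonding, by bond order is meant the Wiberg bond order in the IAO basis, by charge the IAO charge.

Now walk the path from the reactant end. Look at the methylene carbon and its two partners near the start of the stretch: at 6% of the stretch of the path in which the bonds change the electronic energy at B3LYP-D3(BJ)/def2-SVP in the gas phase is 46.0 kcal/mol above the minimum at the reactant end of the path, with C2-O1 at 2.08 Å (bond order 0.05), C2-N6 at 1.76 Å (0.74).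

The next thing to look for is the top of the path. In the calculation, the transition state comes at 34% of the stretch of the path in which the bonds change, and judged by how far the bond changes have come, the transition state is central. As to the shape of the whole profile, the path has a single stage.

You may also ask how each of the two bonds proceeds. For the old bond, C2-N6 reaches half of its change at 32% of the stretch of the path in which the bonds change. For the new one, C2-O1 reaches half of its change at 45% of that stretch.

Then comes the height, which was the second part of your question. The path itself has a barrier of 57.0 kcal/mol in electronic energy above the minimum at the reactant end of the path at B3LYP-D3(BJ)/def2-SVP in the gas phase. A single-point energy on the same geometries yields a barrier of 59.3 kcal/mol in electronic energy above the minimum at the reactant end of the path at ωB97M-V/def2-TZVP//B3LYP-D3(BJ)/def2-SVP in the gas phase.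

Finally, go past the top and look once again at the same three atoms, this time on the product side of the stretch, where the ethyl carbon is to be read against oxygen and nitrogen: at 78% of the stretch of the path in which the bonds change the electronic energy at B3LYP-D3(BJ)/def2-SVP in the gas phase is 36.3 kcal/mol above the minimum at the reactant end of the path, with C2-O1 at 1.75 Å (bond order 0.81), C2-N6 at 2.05 Å (0.06).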